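On the reaction as drawn, `C[Si](C)(C)C[C:3]([C-:5](C#N)[N+:1](C)=[CH2:4])=[O:6]>>C[Si](C)(C)C[C:3]1=[C:5](C#N)[N:1](C)[CH2:4][O:6]1`, the carbonyl carbon C3 carries a trimethylsilylmethyl group and its oxygen O6. Next to it stands C5, which carries a cyano group and the formal negative charge. C5 is bonded to N1, and N1 carries a methyl group, the formal positive charge and the methylene end C4. O6 and C4 are the two ends of a chain of five atoms: C4, N1, C5, C3, O6. C4-O6 forms, so a five-membered ring closes. In the drawn product, C5-C3 rises to a double bond, while N1-C4 and C3-O6 each drop to a single bond.

As drawn, from left to right, this step is a ring closure of an acyl azomethine ylide to a 4-oxazoline.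

How high is the barrier to this closure? And which of the several figures for one and the same saddle point is being quoted when somebody names it?

Energies are given in electronic energy at ωB97M-V/def2-TZVP//B3LYP-D3(BJ)/def2-SVP in the gas phase, unless something else is named, and a barrier is counted from the reactant at its lowest located minimum. The closure of the ring has a barrier in electronic energy above the reactant at its lowest located minimum at ωB97M-V/def2-TZVP//B3LYP-D3(BJ)/def2-SVP in the gas phase that comes to 7.3 kcal/mol.

Now go through the kinds of energy one at a time. With zero-point energy taken in, the step has a barrier in electronic energy with zero-point energy above the reactant at its lowest located minimum at ωB97M-V/def2-TZVP//B3LYP-D3(BJ)/def2-SVP in the gas phase that comes to 7.1 kcal/mol. Enthalpy brings a barrier in enthalpy above the reactant at its lowest located minimum at ωB97M-V/def2-TZVP//B3LYP-D3(BJ)/def2-SVP in the gas phase that comes to 6.7 kcal/mol. In free energy, the step shows a barrier in free energy (harmonic, 1 atm) above the reactant at its lowest located minimum at ωB97M-V/def2-TZVP//B3LYP-D3(BJ)/def2-SVP in the gas phase that comes to 7.5 kcal/mol.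

The treatment of low modes after Grimme gives each vibration an entropy between that of a harmonic oscillator and that of a free rotor, closer to the rotor the softer the vibration, and it keeps zero-point energy and enthalpy harmonic. Handled that way, the step has a barrier in free energy (low modes after Grimme, 1 atm) above the reactant at its lowest located minimum at ωB97M-V/def2-TZVP//B3LYP-D3(BJ)/def2-SVP in the gas phase that comes to 7.3 kcal/mol.

Next comes the standard state. The harmonic treatment gives a barrier in free energy (harmonic, 1 M) above the reactant at its lowest located minimum at ωB97M-V/def2-TZVP//B3LYP-D3(BJ)/def2-SVP in the gas phase that comes to 7.5 kcal/mol. The treatment after Grimme gives a barrier in free energy (low modes after Grimme, 1 M) above the reactant at its lowest located minimum at ωB97M-V/def2-TZVP//B3LYP-D3(BJ)/def2-SVP in the gas phase that comes to 7.3 kcal/mol.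

Back on the level that supplied the geometries, going from electronic energy to enthalpy at B3LYP-D3(BJ)/def2-SVP in the gas phase moves the barrier, counted from the reactant at its lowest located minimum, by 0.6 kcal/mol, which counts as about the same. There as well, going from electronic energy to free energy (harmonic, 1 M) at B3LYP-D3(BJ)/def2-SVP in the gas phase moves the barrier, counted from the reactant at its lowest located minimum, by 0.3 kcal/mol, which counts as about the same.

Now keep the structures and change the method. Keeping the structures of the saddle point and of the minima on both sides as B3LYP-D3(BJ)/def2-SVP gave them, the barrier in electronic energy above the reactant at its lowest located minimum in the gas phase is 9.1 kcal/mol at B3LYP-D3(BJ)/def2-SVP, 8.4 kcal/mol at B3LYP/6-31G(d), 10.2 kcal/mol at M06-2X/def2-TZVP, 8.1 kcal/mol at PBE0-D3(BJ)/def2-SVP and 7.3 kcal/mol at ωB97M-V/def2-TZVP. Set against the geometry's own level, in electronic energy in the gas phase, the change from B3LYP-D3(BJ)/def2-SVP to B3LYP/6-31G(d)//B3LYP-D3(BJ)/def2-SVP moves the barrier, counted from the reactant at its lowest located minimum, by 0.7 kcal/mol, which counts as about the same. On the same comparison, in electronic energy in the gas phase, the change from B3LYP-D3(BJ)/def2-SVP to PBE0-D3(BJ)/def2-SVP//B3LYP-D3(BJ)/def2-SVP lowers the barrier, counted from the reactant at its lowest located minimum, by 1.1 kcal/mol.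

That leaves the far end of the path, the ring itself. The step has a -2.4 kcal/mol reaction energy in electronic energy between the minima at the two ends of the path at B3LYP-D3(BJ)/def2-SVP in the gas phase. It also has a -9.1 kcal/mol reaction energy in electronic energy between the minima at the two ends of the path at ωB97M-V/def2-TZVP//B3LYP-D3(BJ)/def2-SVP in the gas phase.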